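Let us begin with the ring of atoms in which the bonds change, and for that you need the reaction in front of you: `COC(OC)/[C:6](C)=[S+:9]/[O-:8].FC(F)(F)[C:7]#[CH:1]>>COC(OC)[C@:6]1(C)[S:9][O:8][C:7](C(F)(F)F)=[CH:1]1`. Which atoms make up that ring? At the saddle point the reacting atoms form a ring of five: C6, S9, O8, C7 and C1, in that sequence, with C1 closing back onto C6.

Take the left-hand partner. C6 carries a methyl group and a dimethoxymethyl group, and it is doubly bonded to S9. S9 carries O8, and as drawn S9 bears a formal plus and O8 a formal minus. So three of the ring atoms arrive already joined in a chain, from O8 through S9 to C6.

Now the right-hand partner. It is a terminal alkyne: C1 bears the hydrogen, C7 bears the trifluoromethyl group, and C1-C7 is a triple bond. That gives you the other two ring atoms.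

How do the two partners meet? Read the product. C6 is bonded to C1, so C6-C1 is a new bond, and O8 is bonded to C7, so O8-C7 is a new bond. Two bonds form in this one step.

What becomes of the multiple bonds? C6-S9 drops to a single bond. C1-C7, a triple bond in the alkyne, is a double bond in the product. The formal charges are gone as well: S9 and O8 are neutral as drawn.

Which end of the alkyne goes where? The carbon with the hydrogen goes to C6, and the carbon with the trifluoromethyl group takes the oxygen. C7 therefore carries the trifluoromethyl group and O8, and C1 keeps its hydrogen. C6 ends up with four different groups: the methyl group, the dimethoxymethyl group, S9 and C1.

How high is the pass that leads from the two partners to this product?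

No structure was relaxed in a solvent: each number there rests on single points at the gas-phase geometries and is set against the gas phase; energies are electronic, at B3LYP-D3(BJ)/def2-SVP, the barrier counted from the complex of the two partners; 0.5 kcal/mol or less counts as about the same. For this step the calculation gives a barrier of 17.9 kcal/mol in the gas phase. For acetonitrile, the conductor-like model raises the barrier by 1.3 kcal/mol; SMD raises it by 0.7 kcal/mol. For toluene, the conductor-like model raises the barrier by 0.7 kcal/mol; SMD raises it by 0.3 kcal/mol: the second counts as about the same as in the gas phase. In the conductor-like model the barrier comes out 0.6 kcal/mol higher in acetonitrile than in toluene. The charges are IAO charges. The labelled atoms are C6, S9 and O8 of the one partner and C1 and C7 of the alkyne; at them C6-C1 and O8-C7 form, C6-S9 drops to a single bond and C1-C7 goes from a triple to a double bond. At the transition state the labelled atoms bear 0.43 e less charge, signs aside, than at the reactant end of the path. Take 100 steps computed alike whose labelled atoms bear over 0.10 e less charge, signs aside, at the transition state: acetonitrile in the conductor-like model lowers the barrier in 31 of them, leaves it about the same in 38 and raises it in 31; this step is among the 31 with the higher barrier; in SMD acetonitrile raises this step's barrier. A basis as small as def2-SVP describes oxidised sulfur poorly. B3LYP-D3(BJ)/def2-SVP puts this step's gas-phase barrier too low: on the same geometries ωB97M-V/def2-TZVP gives 25.7 kcal/mol.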